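`COc1cccc([C:7]([CH2:8][O:1][CH:2]=[CH2:4])=[CH2:3])c1`

Six atoms make up the ring in which the bonds change, and they run C3, C7, C8, O1, C2, C4 and back to C3. The step as drawn is `COc1cccc([C:7]([CH2:8][O:1][CH:2]=[CH2:4])=[CH2:3])c1>>COc1cccc([C:7](=[CH2:8])[CH2:3][CH2:4][CH:2]=[O:1])c1`. As drawn, from left to right, this step is a Claisen-type [3,3]-sigmatropic rearrangement of an allyl vinyl or allyl aryl ether, sulfide or amine. Reading the reactant along that chain, C3 is a methylene end joined by a double bond to C7, and C7 also carries the benzene ring, whose methoxy group stands meta to the chain. A single bond links C7 to C8, C8 is a methylene group bound to O1, and O1 is bound to C2, which is joined by a double bond to the methylene end C4. C3 and C4, the two ends of the chain, share no bond in the reactant. The product shows what must change. C4-C3 forms and O1-C8 breaks. C2-O1 rises to a double bond, so C2 becomes the carbon of an aldehyde group. C8-C7 rises to a double bond, which places a new methylene end on C7. C4-C2 drops to a single bond, and C7-C3 drops to a single bond. The benzene ring and its methoxy group stand outside the ring of six atoms and keep their bonds as drawn.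

For the energies that come next, unless something else is named, barriers are counted from the minimum at the reactant end of the path and given in electronic energy, in the gas phase, at B3LYP-D3(BJ)/def2-SVP. For the bonds, by bond order is meant the Wiberg bond order in the IAO basis, by charge the IAO charge. The atoms to look at are C4 and C3, which carry the bond that forms, and O1 and C8, which carry the bond that breaks. In the calculation, 1% of the way along the stretch of the path in which the bonds change, the electronic energy at B3LYP-D3(BJ)/def2-SVP in the gas phase lies 11.3 kcal/mol above the minimum at the reactant end of the path; C4-C3 measures 2.68 Å (bond order 0.05), O1-C8 measures 1.47 Å (0.88). Where on this stretch does the transition state lie? 40% of the stretch of the path in which the bonds change lies before the transition state. How high is this saddle point? The calculation gives a barrier of 25.0 kcal/mol in electronic energy above the minimum at the reactant end of the path at B3LYP-D3(BJ)/def2-SVP in the gas phase, beside a barrier of 29.2 kcal/mol in electronic energy above the minimum at the reactant end of the path at ωB97M-V/def2-TZVP//B3LYP-D3(BJ)/def2-SVP in the gas phase. The ring of six reacting atoms at this saddle point is a chair. How far have the two bonds come there? Early or late is judged here by the bond orders: on average the two forming and breaking bonds have come 42% of their way at the transition state (early under 40%, late over 60%), which makes it central; the place on the way, in per cent of the stretch, is a second measure. Along the path the bonds change in one stage. The next bonds to read are again C4-C3 and O1-C8. On the computed path, 50% of the way along the stretch of the path in which the bonds change, the electronic energy at B3LYP-D3(BJ)/def2-SVP in the gas phase lies 23.6 kcal/mol above the minimum at the reactant end of the path; C4-C3 measures 2.22 Å (bond order 0.46), O1-C8 measures 2.01 Å (0.32). From the point at 50% of that stretch the energy has 41.3 kcal/mol yet to fall to the minimum at the product end of the path. The step has a -17.7 kcal/mol reaction energy in electronic energy between the minima at the two ends of the path at B3LYP-D3(BJ)/def2-SVP in the gas phase.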